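In `FC(F)(F)c1ccc([N:3]=[N+:6]=[N-:8])cc1.CO[C:1]#[C:9]C>>CO[c:1]1[n:8][n:6][n:3](-c2ccc(C(F)(F)F)cc2)[c:9]1C`, two bonds have to be made, N3-C9 and N8-C1, and no bond breaks as drawn.

What does each partner bring to these bonds? The azide `[N-:8]=[N+:6]=[N:3]c1ccc(C(F)(F)F)cc1` is a chain of three nitrogens. N3 carries the benzene ring, N6 in the middle bears a formal positive charge, and N8 at the end bears a formal negative charge and has N6 as its one neighbour. N6-N8 is drawn as a double bond. The trifluoromethyl group stands para to the azide on the benzene ring, away from the atoms that react. The alkyne `C[C:9]#[C:1]OC` has two different ends: C1 carries the methoxy group through its oxygen, C9 carries a methyl group, and C9-C1 is the triple bond.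

Which end meets which? Both partners have two different ends, so the drawn product is one pairing of them. N3, the nitrogen with the benzene ring, bonds to C9, the carbon with the methyl group. N8, the terminal nitrogen, bonds to C1, the carbon with the methoxy group.

What structure results? The product `CO[c:1]1[n:8][n:6][n:3](-c2ccc(C(F)(F)F)cc2)[c:9]1C` is a triazole, a five-membered ring that runs C1, N8, N6, N3, C9 and back to C1. The three nitrogens stand in a row, and C9 and C1 remain neighbours. The methoxy group on C1 stands next to N8, and the methyl group on C9 stands next to N3, which still carries its benzene ring. The formal charges of the azide are absent from the drawn product.

How do the neighbours of each atom change? N3 goes from two neighbours to three, N8 from one to two, and C1 and C9 each from two to three. N6 has N3 and N8 as neighbours on both sides of the arrow.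

How high is the saddle point between the two partners and the triazole?

Energies are electronic, at B3LYP-D3(BJ)/def2-SVP; the barrier is counted from the complex of the two partners; each number in a solvent rests on single points at the gas-phase geometries and is set against the gas phase; 0.5 kcal/mol or less counts as about the same. The calculation gives the addition of the azide to the alkyne a barrier of 22.7 kcal/mol in the gas phase.

For acetonitrile, the conductor-like model raises the barrier by 1.3 kcal/mol; SMD raises it by 0.4 kcal/mol: the second counts as about the same as in the gas phase.

For toluene, the conductor-like model raises the barrier by 0.7 kcal/mol; SMD lowers it by 0.7 kcal/mol.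

Acetonitrile leaves the barrier 0.6 kcal/mol above where toluene leaves it, both in the conductor-like model.

The charges are IAO charges. The labelled atoms are the three azide nitrogens N3, N6 and N8 and the two alkyne carbons C1 and C9: N3-C9 and N8-C1 form at them, and N3-N6, N6-N8 and C9-C1 change in order.

The labelled atoms bear 0.25 e less charge, whatever its sign, at the transition state than at the reactant end of the path. In every 100 steps computed alike whose labelled atoms bear over 0.10 e less charge, signs aside, at the transition state, acetonitrile in the conductor-like model lowers the barrier in 31, raises it in 33 and leaves it about the same in 36: this step belongs to the 33 with the higher barrier; in SMD acetonitrile leaves this step's barrier about the same.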